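I begin at the acid end of `c1(cc2[c:9]([cH:2]c1Br)[c:6](-[c:4]1[c:7](ccc[cH:1]1)[F:5])[n:8]o2)OCC(=O)O`, case A. A carboxylic acid sits on a methylene, and an ether oxygen follows. I reach a benzene ring, where a bromine sits on the carbon beside the ether carbon. That ring is fused to a five-membered ring, in which an oxygen is bonded to N8 and N8 is bonded to C6. From C6 I step across C4-C6 to a benzene ring with a fluorine. That bond is my moving part.

Energies and structures were produced by OrbMol v2 (a neural network potential).

Now the other drawing, `[c:13]1(nc(C(C)C)[s:11][c:16]1-[c:12]1[c:14]2c(cc[cH:15]1)cncc2)[C:10](=O)OCC`, case B. I begin at the ethyl ester and step through C10 to C13. C13 belongs to a five-membered ring that holds S11, a ring nitrogen and an isopropyl group. C16 in that ring leads across C16-C12 to a pair of fused six-membered rings. The ring nitrogen of that pair lies in the ring away from C12.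

The step, each time, is a turn around the bond between two aromatic rings, through the flat form.

I compare the two drawings at that bond. In both, a five-membered ring meets a six-membered ring. In case A the fused system holds the five-membered ring, and in case B it holds the six-membered ring. Now I read the neighbours. Around C4-C6 of case A, C7 bears a fluorine, C1 bears a hydrogen, C9 belongs to a fused ring and N8 is bare. Next to the axis of case B, C13 bears an acyl carbon, S11 is bare, C14 belongs to a fused ring and C15 bears a hydrogen.

I take the first drawing over the top. Going through the plane brings C7 of case A past N8 and C1 past C9. At the top of the barrier the twist about C4-C6 of case A comes to 0°; it is about 45° in the starting form and about 45° in the final form. The torsion angle C7-C4-C6-C9 of case A measures 180° at the top of the barrier. On the edge where C7 of case A faces N8, the closest contact at the top of the barrier is F5···N8 at 2.62 Å. Where C1 of case A passes C9, the nearest approach is H1···H2 at 1.90 Å. At the top of the barrier C4-C6 of case A comes to 1.48 Å; it is 1.47 Å in the starting form and 1.47 Å in the final form. At the top of the barrier the angle C4-C6-N8 of case A comes to 120°; it is 122° in the starting form and 122° in the final form.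

The measure is gas-phase electronic energy, from the starting minimum.

On that scale I write down a barrier of 2.7 kcal/mol for case A.

Each barrier comes from one starting conformer only.

The end of case A lies at 0.1 kcal/mol against the start, which counts as level.

The potential imitates ωB97M-V with def2-TZVPD.

I move to the second drawing and follow the same steps. Going through the plane brings C13 of case B past C15 and S11 past C14. In the starting form the twist about C16-C12 of case B is about 65°, at the top of the barrier 1°, in the final form about 75°. C10-C13 of case B turns as well on the way. At the top of the barrier, where C13 of case B meets C15, C10···H15 is down to 2.17 Å. Here I write down a barrier of 11.1 kcal/mol for case B. End minus start of case B is 0.4 kcal/mol, too little to call one the lower.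

A single way over the top was located per molecule, and others may exist.

I put the two energies side by side.

From case A to case B the barrier goes up by 8.4 kcal/mol.

I walk both drawings once again, from the acid and from the ester inward.

The molecules differ in more than the groups next to the axis.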